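What could the forecaster see, and what not? It had the drawn structures, the bonds that change, the level and the medium, and it had no number of the calculation. The reaction as drawn is `C/[N:3]=[N+:1](\C)[N-:9]C(=O)C(F)(F)F.C[C:5]#[CH:8]>>C[N:3]1[N:1](C)[N:9](C(=O)C(F)(F)F)[C:5](C)=[CH:8]1`. The step drawn here, read from left to right, is a 1,3-dipolar cycloaddition of an azimine to an alkyne. Partner A is `C/[N:3]=[N+:1](\C)[N-:9]C(=O)C(F)(F)F`, which bears N1, N3 and N9, and partner B is `[CH:8]#[C:5]C`, which bears C5 and C8.

Read from the drawing, N3 and N1 each carry a methyl group, N1 carries the formal positive charge, and N9 carries the formal negative charge and the trifluoroacetyl group. C5 carries the methyl group of partner B and C8 its hydrogen. N3-C8 and N9-C5 are the new bonds, and a ring of five atoms closes through N1. C5 and C8 stay joined by a double bond in the product, and the N3-N1 double bond drops to a single bond.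

What can be reasoned from that alone? The forecaster reasoned that the filled orbital of partner A should meet the empty orbital of partner B. The forecaster judged that an alkyne without an acceptor would make only a moderate match. It expected the trifluoroacetyl group to temper the nucleophilicity of N9 and to push the barrier up somewhat. The forecaster inferred a figure for the barrier from these points. The forecaster argued that N3 would meet little resistance at the terminal carbon C8, so that N3-C8 should be the shorter forming bond. It expected N9-C5 to stay longer because of the trifluoroacetyl group on N9 and the methyl group on C5. The forecaster expected both forming bonds to remain beyond their final single-bond lengths and the alkyne to be only partly bent. The forecaster concluded that the transition state should be central.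

Three things now have to be known: how long the two forming bonds are, how far they have come, and what the climb costs. How long is N3-C8 at the saddle point, and against what yardstick? The yardstick is an N3-C8 distance of 1.40 Å at the product end of the path. The optimised structure has an N3-C8 distance of 2.05 Å at the transition state. The forecast of 2.15 Å for N3-C8 came out 0.10 Å too long, which counts as a hit. For the other new bond the yardstick is an N9-C5 distance of 1.45 Å at the product end of the path, and the optimised structure has an N9-C5 distance of 2.28 Å at the transition state. On N9-C5, the forecast of 2.40 Å for N9-C5 came out 0.12 Å too long, which counts as a hit.

A distance leaves open how much bond is present, and that needs a definition: by bond order is meant the Wiberg bond order in the IAO basis, by charge the IAO charge, at B3LYP-D3(BJ)/def2-SVP. The saddle point shows an N3-C8 bond order of 0.38 at the transition state and an N9-C5 bond order of 0.25. The ring's other three bonds show an N3-N1 bond order of 1.33, a C8-C5 bond order of 2.46 and an N1-N9 bond order of 1.22. How far is that along the way? N3-C8 has covered 35% of the way to its product bond order, and N9-C5 has covered 26% of the way to its product bond order. On average the two forming bonds stand at 30% of their change in bond order, with a synchronicity of 0.85 at the transition state. The blind forecast that the transition state would be central does not hold: this is an early transition state.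

Has charge moved between the partners? Partner A has taken up 0.05 e of charge at the transition state, and partner B has given up 0.05 e of charge at the transition state.

What remains is the cost of reaching this structure, and an energy means nothing until its terms are fixed. The level is B3LYP-D3(BJ)/def2-TZVP//B3LYP-D3(BJ)/def2-SVP in the gas phase and the energies are given in electronic energy, unless something else is named; a barrier is counted from the complex of the two partners. Which partner pays what for its distortion? The electronic distortion energy of partner B at B3LYP-D3(BJ)/def2-SVP in the gas phase, 9.9 kcal/mol, is smaller than that of partner A, 11.8 kcal/mol. And how do the parts stand against the height? The 11.8 kcal/mol of electronic energy to distort partner A, the 9.9 kcal/mol of electronic energy to distort partner B and the electronic interaction energy of -15.7 kcal/mol between them add up to the barrier of 6.0 kcal/mol in electronic energy above the separated molecules at B3LYP-D3(BJ)/def2-SVP in the gas phase. Is there a stop along the way? The path has a single stage. Where does the path end in energy? The calculation gives a reaction energy in electronic energy between the minima at the two ends of the path at B3LYP-D3(BJ)/def2-TZVP//B3LYP-D3(BJ)/def2-SVP in the gas phase that comes to -43.0 kcal/mol. The climb comes out as a 16.3 kcal/mol barrier in electronic energy above the complex of the two partners at B3LYP-D3(BJ)/def2-TZVP//B3LYP-D3(BJ)/def2-SVP in the gas phase. The blind forecast of 20.0 kcal/mol for the barrier in electronic energy above the complex of the two partners at B3LYP-D3(BJ)/def2-TZVP//B3LYP-D3(BJ)/def2-SVP in the gas phase came out 3.7 kcal/mol too high.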